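The bonds to be made and broken can be read from the reaction as drawn: `COC(=O)[C:8]#[N+:2][N-:6]C.CO[C:9]#[CH:4]>>COC(=O)[c:8]1[n:2][n:6](C)[c:9](OC)[cH:4]1`.

The step drawn here, read from left to right, is a 1,3-dipolar cycloaddition of a nitrile imine to an alkyne.

Two bonds form, C8-C4 and N6-C9, and each joins the two molecules of the left-hand side. No pair of atoms loses its bond outright. C8-N2, a triple bond on the left, drops to a double bond in the ring, and C4-C9, also triple on the left, drops to a double bond as well.

The nitrile imine `C[N-:6][N+:2]#[C:8]C(=O)OC` is an open chain with a formal positive charge on N2 and a formal negative charge on N6. A methyl ester group sits on C8, and a methyl group sits on N6. Its partner, `[CH:4]#[C:9]OC`, is methoxyacetylene, a terminal alkyne with the methoxy group on C9 and a hydrogen on C4. The new bond from C8 therefore goes to the carbon bearing hydrogen, and the new bond from N6 goes to the carbon bearing oxygen.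

The single molecule on the right, `COC(=O)c1cc(OC)n(C)n1`, is a neutral pyrazole, a five-membered aromatic ring containing two adjacent nitrogens. Neither formal charge of the chain appears in it.

A single level serves throughout, B3LYP-D3(BJ)/def2-SVP in the gas phase, for geometries and harmonic frequencies too; for both reaction energies the reactant side's energy is taken off the product side's: a difference between the separate, relaxed molecules of the two sides; the class is one in which two molecules become one.

The electronic reaction energy of this step, -122.0 kcal/mol, becomes -116.1 kcal/mol with zero-point energy: the correction amounts to +5.9 kcal/mol.

Every vibration keeps some energy even at absolute zero, its zero-point energy; where two molecules join, part of their translation and rotation turns into new vibrations, which add to the product side's zero-point energy.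

Over 22,029 computed steps of every class in which two molecules become one (up to 28 non-hydrogen atoms), the middle one of the corrections is +4.5 kcal/mol; four in five stay between +3.4 kcal/mol and +5.6 kcal/mol; so a step of no known class is estimated by its electronic reaction energy plus 4.5 kcal/mol, with 1.1 kcal/mol as the margin. That count is mostly of cycloadditions, though, and a whole class of any kind can lie outside its margin.

Set apart as this class, 384 counted steps show a median correction of +5.8 kcal/mol, with +5.3 kcal/mol to +7.0 kcal/mol for four in five; the step told here stands inside that range.

The class's rule gives a further step's reaction energy with zero-point energy as its electronic reaction energy plus 5.8 kcal/mol, give or take 1.2 kcal/mol, as far as that range reaches from the median; the two margins come from how far the corrections scatter; the error of the level itself is in neither.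

For this step the count of molecules alone leads to -117.5 kcal/mol, the calculation to -116.1 kcal/mol: a gap of 1.4 kcal/mol, outside the count's margin of 1.1 kcal/mol.

The class's rule, worked likewise: -122.0 kcal/mol plus 5.8 kcal/mol gives -116.2 kcal/mol, 0.1 kcal/mol from the computed -116.1 kcal/mol, inside the class's margin of 1.2 kcal/mol; the nearer estimate is the class's.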